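The question is how high the barrier of the step `C[S@+:6]([CH2-:5])[CH2:7][CH:4](CC#N)CC#N>>C[S:6][CH3:5].N#CC[C:4](CC#N)=[CH2:7]` stands at each level of theory, and what each level does to that number.

H4-C5 has to form, and H4-C4 and C7-S6 have to break. As drawn, S6 carries the positive charge and holds a methyl group, C5 and C7, while C5 is a methylene end with the negative charge. C7 is joined to C4, and C4 bears H4 and two cyanomethyl groups. H4 passes from C4 to C5, S6 leaves C7 as part of the sulfide `C[S:6][CH3:5]`, and C4-C7 rises to a double bond in the alkene `[CH2:7]=[C:4](CC#N)CC#N`. The step drawn here, read from left to right, is an alpha',beta elimination of a free sulfonium ylide over five centres, the ylide carbon taking the beta hydrogen, giving an alkene and a sulfide. At the saddle point, the reacting atoms H4, C5, S6, C7 and C4 form a ring of five atoms.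

The saddle point and the minima on both sides were optimised at B3LYP-D3(BJ)/def2-SVP, and each other level is a single point on those geometries. How high is the barrier at the level of the geometries? What does going to each of the other levels do to it? And what reaction energy belongs to each level?

The setting, unless another is named: electronic energy, B3LYP-D3(BJ)/def2-SVP, the gas phase, with a barrier measured from the reactant at its lowest located minimum.

The shifts come first, and the opening case keeps the basis set of the geometries. Going from B3LYP-D3(BJ)/def2-SVP to B3LYP/def2-SVP//B3LYP-D3(BJ)/def2-SVP, in electronic energy in the gas phase, moves the barrier, counted from the reactant at its lowest located minimum, by 0.9 kcal/mol: the two values count as about the same. In the second case the basis set changes, and going from B3LYP-D3(BJ)/def2-SVP to B3LYP-D3(BJ)/6-31G(d)//B3LYP-D3(BJ)/def2-SVP, in electronic energy in the gas phase, moves the barrier, counted from the reactant at its lowest located minimum, by 0.9 kcal/mol: the two values count as about the same. Three single points remain, and each uses a different functional from the level of the geometries. Going from B3LYP-D3(BJ)/def2-SVP to ωB97M-V/def2-TZVP//B3LYP-D3(BJ)/def2-SVP, in electronic energy in the gas phase, raises the barrier, counted from the reactant at its lowest located minimum, by 9.3 kcal/mol. The remaining two share one functional and differ in basis set. Going from B3LYP-D3(BJ)/def2-SVP to ωB97X-D/6-311+G(d,p)//B3LYP-D3(BJ)/def2-SVP, in electronic energy in the gas phase, raises the barrier, counted from the reactant at its lowest located minimum, by 5.2 kcal/mol. With the other basis set, going from B3LYP-D3(BJ)/def2-SVP to ωB97X-D/def2-TZVP//B3LYP-D3(BJ)/def2-SVP, in electronic energy in the gas phase, raises the barrier, counted from the reactant at its lowest located minimum, by 8.5 kcal/mol.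

Now the barriers themselves, level by level. In the calculation, on the geometries optimised at B3LYP-D3(BJ)/def2-SVP, the saddle point's and those of the minima on both sides, the barrier in electronic energy above the reactant at its lowest located minimum in the gas phase comes to 6.1 kcal/mol at B3LYP-D3(BJ)/def2-SVP, 7.0 kcal/mol at B3LYP/def2-SVP, 7.0 kcal/mol at B3LYP-D3(BJ)/6-31G(d), 15.4 kcal/mol at ωB97M-V/def2-TZVP, 11.3 kcal/mol at ωB97X-D/6-311+G(d,p) and 14.6 kcal/mol at ωB97X-D/def2-TZVP.

The reaction energies remain, and they compare the ylide `[CH2-][S@@+](C)CC(CC#N)CC#N` with the separate sulfide and alkene. At the level of the geometries, the calculation arrives at a reaction energy that comes to -29.7 kcal/mol in electronic energy between the separate, relaxed molecules of the two sides at B3LYP-D3(BJ)/def2-SVP in the gas phase. The single points, taken in the order used above, start with a reaction energy that comes to -37.5 kcal/mol in electronic energy between the separate, relaxed molecules of the two sides at B3LYP/def2-SVP//B3LYP-D3(BJ)/def2-SVP in the gas phase. The second single point yields a reaction energy that comes to -32.3 kcal/mol in electronic energy between the separate, relaxed molecules of the two sides at B3LYP-D3(BJ)/6-31G(d)//B3LYP-D3(BJ)/def2-SVP in the gas phase. The third stands at a reaction energy that comes to -26.7 kcal/mol in electronic energy between the separate, relaxed molecules of the two sides at ωB97M-V/def2-TZVP//B3LYP-D3(BJ)/def2-SVP in the gas phase. The fourth brings a reaction energy that comes to -31.1 kcal/mol in electronic energy between the separate, relaxed molecules of the two sides at ωB97X-D/6-311+G(d,p)//B3LYP-D3(BJ)/def2-SVP in the gas phase. The fifth and final single point closes the series with a reaction energy that comes to -26.9 kcal/mol in electronic energy between the separate, relaxed molecules of the two sides at ωB97X-D/def2-TZVP//B3LYP-D3(BJ)/def2-SVP in the gas phase.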